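How much does the barrier of this step depend on the kind of calculation, and what allowance do I make on a next step like it?

Start with the drawing: `CC(N)(C[CH:4](C)C)[C:8](=O)[OH:2]>>CC1(N)C[C:4](C)(C)[C:8]1=O.[OH2:2]`. The reactant is an amino acid, `C[CH:4](C)CC(C)(N)[C:8](=O)[OH:2]`, whose carboxylic acid carbon C8 carries a double-bonded oxygen and the hydroxyl oxygen O2, and is attached to a carbon bearing a methyl group, an amino group and a methylene group. Next to that methylene group stands C4, a tertiary carbon with two methyl groups and the hydrogen H4.

A class here gathers steps in which the same bonds change; in this step a carbon-carbon bond forms, a hydrogen-oxygen bond forms, a carbon-hydrogen bond breaks and a carbon-oxygen bond breaks; its fellow members are steps that start from one molecule, from two public data sets, recomputed here. Of a structure only the changing bonds, and which of them have an atom in common, decide on membership; 10 non-hydrogen atoms is the largest member's size.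

Now take the same changes by label. Two bonds break: C4-H4, which joins the tertiary carbon to its one hydrogen, and C8-O2, which joins the acid carbon to its hydroxyl oxygen. Two bonds form: C4-C8 and O2-H4. At the saddle point the reacting atoms C4, H4, O2 and C8 form a ring of four atoms.

The organic product is `C[C:4]1(C)CC(C)(N)[C:8]1=O`. The new bond C4-C8 closes a four-membered carbocycle of C4, the methylene carbon, the amino-bearing carbon and C8. C8 is now a ketone carbon, and C4 bears C8 in place of H4. The other product is water, `[OH2:2]`: O2 keeps the hydrogen it held in the acid and now bears the former H4 as well.

The geometries come from B3LYP-D3(BJ)/def2-SVP; the barriers, electronic energies in the gas phase, count from the minimum at the reactant end of the path. This step's barrier reads 84.7 kcal/mol at B3LYP-D3(BJ)/def2-SVP and 87.1 kcal/mol at ωB97M-V/def2-TZVP, a move by +2.4 kcal/mol. Of its class 37 steps are computed alike: for them that move has a median of +2.1 kcal/mol, and eight of ten lie between +0.9 kcal/mol and +3.9 kcal/mol: this step lies inside that span. An estimate for a next step of the class computed alike: its barrier at B3LYP-D3(BJ)/def2-SVP and the class's median on top, 1.8 kcal/mol either way, for the barrier at ωB97M-V/def2-TZVP; eight of ten or more of the counted steps bear that out. This step itself: 84.7 kcal/mol at B3LYP-D3(BJ)/def2-SVP against 87.1 kcal/mol at ωB97M-V/def2-TZVP, 2.4 kcal/mol apart; with the median added 86.8 kcal/mol, 0.3 kcal/mol apart: within the allowance. This step is one of the 37 steps counted.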